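`C[C:7](C(F)(F)F)=[CH2:3].C1CC1[C:9](=[O:4])[O:1][OH:6]`

The forecaster thought first of the trifluoromethyl group on C7. Before that thought can be tested, the step itself has to be on the table: `C[C:7](C(F)(F)F)=[CH2:3].C1CC1[C:9](=[O:4])[O:1][OH:6]>>C[C@:7]1(C(F)(F)F)[CH2:3][O:6]1.C1CC1[C:9]([OH:4])=[O:1]`. As drawn, from left to right, this step is an epoxidation of an alkene by a peracid (the Prilezhaev reaction). Partner A is `[CH2:3]=[C:7](C)C(F)(F)F`, which bears C3 and C7, and partner B is `[O:4]=[C:9]([O:1][OH:6])C1CC1`, which bears O1, O4, H6, O6 and C9. C3 is the methylene end of the double bond to C7, and C7 also bears the methyl group. In partner B, H6 sits on O6 and O6 is joined to O1. O1 is joined to the carbonyl carbon C9, whose carbonyl oxygen is O4. Three bonds form, C3-O6, C7-O6 and H6-O4, and two break, O6-H6 and O6-O1.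

How high should the climb be? The forecaster reasoned that the oxygen transfer is electrophilic in character and that the trifluoromethyl group draws electron density from the double bond. The forecaster expected a noticeably higher barrier than for a simple alkyl-substituted alkene. Where should the atoms stand at the saddle point? The forecaster reasoned that O6 should lie close to C3 because a positive charge on C7 would be destabilised by the trifluoromethyl group, but this reasoning is backwards, since an electrophile lying closer to C3 is what would put positive charge on C7. The forecaster expected the proton transfer to lag slightly, with H6 still sitting mostly on O6. The forecaster judged the peroxide bond to be stretched but unbroken. The forecaster concluded that these partial bonds would make the transition state central in position.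

What is needed now is a common footing for the energies. Here the level is ωB97M-V/def2-TZVP//B3LYP-D3(BJ)/def2-SVP in the gas phase, the energies are given in electronic energy and a barrier is counted from the separated molecules, unless something else is named. The step as a whole carries a -49.6 kcal/mol reaction energy in electronic energy between the separate, relaxed molecules of the two sides at ωB97M-V/def2-TZVP//B3LYP-D3(BJ)/def2-SVP in the gas phase. For the climb, the calculation's opening figure is a barrier that comes to 15.5 kcal/mol in electronic energy above the separated molecules at B3LYP-D3(BJ)/def2-SVP in the gas phase. How is that figure made up? The 1.9 kcal/mol of electronic energy to distort partner A, the 29.7 kcal/mol of electronic energy to distort partner B and the electronic interaction energy of -16.1 kcal/mol between them add up to the barrier of 15.5 kcal/mol in electronic energy above the separated molecules at B3LYP-D3(BJ)/def2-SVP in the gas phase. The figure to test is a barrier that comes to 27.1 kcal/mol in electronic energy above the separated molecules at ωB97M-V/def2-TZVP//B3LYP-D3(BJ)/def2-SVP in the gas phase. The blind forecast of 21.0 kcal/mol for the barrier in electronic energy above the separated molecules at ωB97M-V/def2-TZVP//B3LYP-D3(BJ)/def2-SVP in the gas phase proved 6.1 kcal/mol too low.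

Next comes the geometry, one atom at a time. The optimised saddle point has C3-O6 measuring 2.00 Å at the transition state. The forecast of 2.02 Å for C3-O6 proved 0.02 Å too long, which counts as a hit. At the second carbon the same structure has C7-O6 measuring 2.04 Å. And the migrating hydrogen? Its distance to the receiving oxygen is H6-O4 measuring 1.54 Å. The forecast of 1.52 Å for H6-O4 proved 0.02 Å too short, which counts as a hit. Its bond to O6 stands at O6-H6 measuring 1.03 Å, beside O6-H6 measuring 0.99 Å at the reactant end of the path. The peroxide link shows O6-O1 measuring 1.43 Å, beside O6-O1 measuring 1.86 Å at the transition state.

Lengths alone leave open how far each bond has travelled, so a further measure is needed. Here charges are IAO charges and bond orders are Wiberg bond orders in the IAO basis, at B3LYP-D3(BJ)/def2-SVP. On the carbon side, C3-O6 has covered 39% of the way to its product bond order at the transition state, and C7-O6 has covered 34% of the way to its product bond order. At the hydrogen, H6-O4 has covered 19% of the way to its product bond order, and O6-H6 has covered 16% of the way to its product bond order. For the peroxide link, O6-O1 has covered 49% of the way to its product bond order. What of the sequence along the path? Along the path the bonds change in one stage, and along the path O6-O1 changes before O6-H6. Where, then, does the saddle point lie between the two ends? The several forming and breaking bonds have made 31% of their change in bond order on average at the transition state. The blind forecast that the transition state would be central does not hold: the saddle point is early.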